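For the rearrangement `CC(C)O[C:6]([CH2:2][CH2:4][CH:9]=[CH2:1])=[CH2:8]>>CC(C)O[C:6](=[CH2:2])[CH2:8][CH2:1][CH:9]=[CH2:4]`, what barrier does each of the two computed paths, boat and chair, have, and what sets their transition states apart?

The one group other than hydrogen on the reacting chain is the isopropoxy group, and it sits through its oxygen on C6. In the reactant `CC(C)O[C:6]([CH2:2][CH2:4][CH:9]=[CH2:1])=[CH2:8]`, C6 carries that group and is joined to C2 by a single bond and to the methylene end C8 by a double bond. C2 is a methylene linked to C4, a second methylene. C4 is joined to C9, and C9 is doubly bonded to the methylene end C1. The six reacting atoms run C8, C6, C2, C4, C9, C1 in one open chain, with a double bond at each of its two ends. C6 and C9 each stand in the middle of a three-carbon unit: C2, C6, C8 on one side and C4, C9, C1 on the other. The atoms that must meet, C1 and C8, carry hydrogen alone, and so do the atoms that must part, C2 and C4.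

The product `C=CCCC(=C)OC(C)C` is the same molecule as the reactant with its atoms traded around: C6 has its double bond to C2 and its chain through C8. In the step, C1-C8 forms and C4-C2 breaks. C9-C4 rises to a double bond and C2-C6 rises to a double bond, while C1-C9 drops to a single bond and C6-C8 drops to a single bond. Both paths make and break exactly these bonds. The fork lies in the name of the shape: the reacting atoms form a ring of six atoms at the transition state, a boat on one path and a chair on the other.

The forecaster reasoned that the boat would bring the central carbons C9 and C6 close and eclipse the carbon-hydrogen bonds along the forming and breaking bonds. The forecaster reasoned that the chair would keep those central carbons apart. The forecaster thought that a group on a central carbon would do little to the preference between chair and boat. The forecaster expected that the chair path would have the lower barrier, and that the gap would be close to the one for the parent diene.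

Energies enter here. Unless something else is named, an energy here is an electronic energy at ωB97M-V/def2-TZVP on geometries from B3LYP-D3(BJ)/def2-SVP in the gas phase, and a barrier is counted from the reactant at its lowest located minimum. Now the order of the two barriers. The blind forecast that the chair path would have the lower barrier holds: the barrier in electronic energy above the reactant at its lowest located minimum at ωB97M-V/def2-TZVP//B3LYP-D3(BJ)/def2-SVP in the gas phase on the chair path, 40.6 kcal/mol, is lower than that on the boat path, 46.3 kcal/mol. As for the distance between them, the barrier in electronic energy above the reactant at its lowest located minimum at ωB97M-V/def2-TZVP//B3LYP-D3(BJ)/def2-SVP in the gas phase of the chair path lies 5.7 kcal/mol below that of the boat path. The blind forecast of 6.0 kcal/mol for the gap by which the chair path would lie below the other, both barriers taken in electronic energy above the reactant at its lowest located minimum at ωB97M-V/def2-TZVP//B3LYP-D3(BJ)/def2-SVP in the gas phase, came out 0.3 kcal/mol too large, which counts as a hit. The chair path is favoured over the boat path, of the paths computed. For comparison, the barrier in electronic energy above the reactant at its lowest located minimum at B3LYP-D3(BJ)/def2-SVP in the gas phase on the boat path, 40.6 kcal/mol, is higher than that on the chair path, 35.5 kcal/mol. Both paths join one reactant to one product, and the reaction energy in electronic energy between the separate, relaxed molecules of the two sides at ωB97M-V/def2-TZVP//B3LYP-D3(BJ)/def2-SVP in the gas phase on the boat path, 0.0 kcal/mol, and that on the chair path, 0.0 kcal/mol, are about the same.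

What sets the two transition states apart comes next. Charges are IAO charges and bond orders are Wiberg bond orders in the IAO basis, at B3LYP-D3(BJ)/def2-SVP. On the boat path the optimised structure has 2.12 Å for C1-C8 and 2.16 Å for C4-C2 at the boat transition state. On the chair path it has 2.04 Å for C1-C8 and 2.01 Å for C4-C2 at the chair transition state. Across the two paths, C1-C8 at the boat transition state, 2.12 Å, is longer than that bond at the chair transition state, 2.04 Å, and C4-C2 at the chair transition state, 2.01 Å, is shorter than that bond at the boat transition state, 2.16 Å. The transition state is central in both paths. On the charges, the two paths are about the same in the charge on C1, the charge on C4 and the charge on C2, all at the transition state. For the methylene carbon C8, the charge on C8 at the chair transition state, -0.29 e, is more positive than that at the boat transition state, -0.32 e.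

Does the C1-C8 distance at the transition state go along with the barrier here?

In this pair the lower barrier in electronic energy above the reactant at its lowest located minimum at ωB97M-V/def2-TZVP//B3LYP-D3(BJ)/def2-SVP in the gas phase goes with the shorter C1-C8 distance at the transition state.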